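Start with what the drawing of `COC(=O)[C@@H:5]([CH3:4])[O:2][CH:7]=[O:1]` can tell us, and trust nothing beyond it. C5 carries the methyl ester group and the oxygen O2. Its neighbour C4 is a methyl carbon bearing H4. O2 is joined to the formyl carbon C7, and C7 has a double bond to O1. The products are `C=CC(=O)OC` and `O=CO`.

What must change to get there? H4-O1 forms, while H4-C4 and C5-O2 break. C4-C5 rises to a double bond, O2-C7 rises to a double bond, and C7-O1 drops to a single bond. At the transition state the reacting atoms form a ring of six atoms, and the carbonyl group of the methyl ester is s-cis to the forming C4-C5 double bond. As drawn, from left to right, this step is an ester pyrolysis (syn elimination of an acid from a carboxylic or carbonic ester).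

Three things have to be known about its barrier. How high is it? From where is it counted? And does the figure survive a change of level or medium? Energies are given in electronic energy at ωB97M-V/def2-TZVP//B3LYP-D3(BJ)/def2-SVP in the gas phase, unless something else is named, and a barrier is counted from the reactant at its lowest located minimum. The calculation gives this step a 54.1 kcal/mol barrier in electronic energy above the reactant at its lowest located minimum at ωB97M-V/def2-TZVP//B3LYP-D3(BJ)/def2-SVP in the gas phase.

Now the zero. One molecule goes in, so there is no pair of partners to pull apart. A sceptic still asks what the path itself starts from. The same saddle point carries a 51.9 kcal/mol barrier in electronic energy above the minimum at the reactant end of the path at ωB97M-V/def2-TZVP//B3LYP-D3(BJ)/def2-SVP in the gas phase.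

Next, the level: what happens when the structures stay and the energy method changes? Keeping the structures of the saddle point and of the minima on both sides as B3LYP-D3(BJ)/def2-SVP gave them, the barrier in electronic energy above the reactant at its lowest located minimum in the gas phase is 48.3 kcal/mol at B3LYP-D3(BJ)/def2-SVP, 50.8 kcal/mol at PBE0-D3(BJ)/def2-SVP, 54.0 kcal/mol at ωB97X-D/def2-SVP, 53.6 kcal/mol at ωB97X-D/def2-TZVP and 54.1 kcal/mol at ωB97M-V/def2-TZVP. How big is each shift against the level that produced the geometries? For the first alternative, in electronic energy in the gas phase, the change from B3LYP-D3(BJ)/def2-SVP to PBE0-D3(BJ)/def2-SVP//B3LYP-D3(BJ)/def2-SVP raises the barrier, counted from the reactant at its lowest located minimum, by 2.5 kcal/mol. For the second, in electronic energy in the gas phase, the change from B3LYP-D3(BJ)/def2-SVP to ωB97X-D/def2-SVP//B3LYP-D3(BJ)/def2-SVP raises the barrier, counted from the reactant at its lowest located minimum, by 5.6 kcal/mol. For the third, in electronic energy in the gas phase, the change from B3LYP-D3(BJ)/def2-SVP to ωB97X-D/def2-TZVP//B3LYP-D3(BJ)/def2-SVP raises the barrier, counted from the reactant at its lowest located minimum, by 5.3 kcal/mol.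

One question remains: does surrounding the molecule with a continuum move the barrier? Four checks address it. To begin with, going from the gas phase to a conductor-like polarizable continuum model of acetonitrile at B3LYP-D3(BJ)/def2-SVP, in electronic energy, moves the barrier, counted from the reactant at its lowest located minimum, by 0.4 kcal/mol, which counts as about the same. Changing the model, going from the gas phase to the SMD (solvation model based on density) continuum model of acetonitrile at B3LYP-D3(BJ)/def2-SVP, in electronic energy, moves the barrier, counted from the reactant at its lowest located minimum, by 0.6 kcal/mol, which counts as about the same. Turning to the other solvent, going from the gas phase to a conductor-like polarizable continuum model of toluene at B3LYP-D3(BJ)/def2-SVP, in electronic energy, moves the barrier, counted from the reactant at its lowest located minimum, by 0.2 kcal/mol, which counts as about the same. With its second model, going from the gas phase to the SMD (solvation model based on density) continuum model of toluene at B3LYP-D3(BJ)/def2-SVP, in electronic energy, moves the barrier, counted from the reactant at its lowest located minimum, by 0.4 kcal/mol, which counts as about the same.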